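Question: for the exchange `C=[CH:3]C.[H]/N=[C:7](\C)[N:1](C)N>>C[NH:1]N.[H]/N=[C:7](\C)[C:3](=C)C`, which bonds change, how far has each come at the saddle point, and how high is the barrier?

Read the drawn structures first. In `C=[CH:3]C`, C3 is the inner carbon of the double bond and bears a methyl group, the terminal methylene carbon and H3. In `[H]/N=[C:7](\C)[N:1](C)N`, C7 is doubly bonded to an imine nitrogen, carries a methyl group and is singly bonded to N1. N1 in turn carries a methyl group and an amino group. The products are `C[NH:1]N` and `[H]/N=[C:7](\C)[C:3](=C)C`. C7-C3 forms and N1-H3 forms. C3-H3 breaks and N1-C7 breaks. The reacting atoms C3, H3, N1 and C7 make up a ring of four atoms at the transition state.

From the structures alone, the forecaster reasoned that the vinylic hydrogen is firmly bound. It reasoned that the lone pair on N1 delocalises into the imine and so strengthens the bond to C7. The forecaster thought that the tight angles of the small ring would keep the barrier up. The forecaster pictured the hydrogen as small and mobile, and expected it to stand roughly equally distant from C3 and N1. It reasoned that the two carbon centres, loaded with methyl groups and repelled by their pi systems, would remain well apart. The new bond to nitrogen should therefore be further along than the carbon-carbon bond at the saddle point.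

The saddle point and the energies are the RGD1 data set's: electronic energies at B3LYP-D3/TZVP in the gas phase, each side as the set optimised it, each molecule on its own. The set assigned the saddle point to this reaction with a trained classifier and reports no path followed from it at a DFT level. Bond orders (Wiberg, IAO basis) and IAO charges are ours, at B3LYP-D3(BJ)/def2-SVP on the set's geometries.

The optimised saddle point has C7-C3 at 2.34 Å and N1-H3 at 1.08 Å and C3-H3 at 1.85 Å and N1-C7 at 1.54 Å at the transition state. H3 thus stands much closer to N1 than to C3, against the forecast of roughly equal distances. For the carbon-carbon contact, the forecast of 2.10 Å for C7-C3 is 0.24 Å shorter than the calculated value. The forecast of 1.30 Å for N1-H3 is 0.22 Å longer than the calculated value. How far has each bond come? On the forming pair: C7-C3 has made 26% of its change in bond order, and N1-H3 has made 74% of its change in bond order. On the breaking pair: C3-H3 has made 84% of its change in bond order, and N1-C7 has made 28% of its change in bond order. Comparing the two new bonds, the blind forecast that N1-H3 would be further along than C7-C3 at the transition state holds: at the transition state, N1-H3 is further along than C7-C3. N1-C7 and C7-C3 are about equally far along at the transition state. On average the four forming and breaking bonds stand at 53% of their change in bond order at the transition state, and this is a central transition state.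

Now the energies. The calculation finds a 73.9 kcal/mol barrier above the separate reactants. Concerning this height, the blind forecast of 62.0 kcal/mol for the barrier lies 11.9 kcal/mol under the calculated value. The two sides are set apart by a reaction energy that comes to 5.0 kcal/mol. The back reaction meets a reverse barrier of 68.9 kcal/mol above the separate products.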